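`O=c1o[cH:5][cH:7][cH:8][c:2]1Cl.COB(OC)[C:1]#[CH:4]>>COB(OC)[C:1]1=[CH:4][C@@:2]2(Cl)C(=O)O[C@@H:5]1[CH:7]=[CH:8]2`

`O=c1o[cH:5][cH:7][cH:8][c:2]1C(F)(F)F.COB(OC)[C:1]#[CH:4]>>COB(OC)[C:1]1=[CH:4][C@:2]2(C(F)(F)F)C(=O)O[C@H:5]1[CH:7]=[CH:8]2`

The two reactions shown share their class: either one, taken from left to right as drawn, is a Diels-Alder reaction of a 2-pyrone with an alkyne.

Same in the chloro member and the trifluoromethyl member: the alkyne on the left-hand side, with C1 carrying a boron atom and its two methoxy groups, and C4 carrying a hydrogen. Beside it stands the pyrone, a six-membered ring of one ring oxygen, a carbonyl carbon and four further carbons. Going round from the carbonyl carbon: C2, C8, C7, C5, then the ring oxygen. Drawn with alternating bonds, the pyrone has double bonds at C2-C8 and C7-C5, and a single bond at C8-C7.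

The right-hand side is one bicyclic molecule with six-membered rings. Its bridgeheads are C2 and C5, linked through three bridges: the carbonyl carbon with the ring oxygen, C8-C7, and C4-C1.

Two bonds are new on the right-hand side, C2-C4 and C5-C1, and none is gone, as drawn. C8-C7 rises to a double bond. C2-C8 drops to a single bond, and so does C7-C5. C4-C1, a triple bond on the left-hand side, is a double bond on the right-hand side.

The one change between the members is the group on C2: a chlorine atom in the chloro member, a trifluoromethyl group in the trifluoromethyl member. On the left-hand side it sits on C2, the ring carbon between the carbonyl carbon and C8; on the right-hand side it sits on the same atom, now a bridgehead. That puts the group directly on an atom whose bonds change, the C2 end of C2-C4 and of C2-C8.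

A difference of 1.0 kcal/mol or less is too close to call; above that, the lower reaction energy is the more negative or less positive one; only the kind of energy changes; level and medium stay B3LYP-D3(BJ)/def2-SVP and the gas phase; one definition serves both members: right-hand side less left-hand side, taken between the separate, relaxed molecules of the two sides; neither kind of energy has structures of its own: structures and harmonic frequencies are those of B3LYP-D3(BJ)/def2-SVP; in the free energies the temperature is 298.15 K and each molecule is an ideal gas at 1 atm; two molecules end as one in both reactions: translation and rotation are given up for vibration, a loss of entropy that the free energy counts and the electronic energy does not.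

The chloro member has a reaction energy of -32.8 kcal/mol in electronic energy, the trifluoromethyl member one of -34.7 kcal/mol: the trifluoromethyl member is lower in reaction energy by 1.9 kcal/mol.

In free energy, -14.6 kcal/mol is computed as the reaction energy of the chloro member, -16.9 kcal/mol as that of the trifluoromethyl member; the trifluoromethyl member's reaction energy is the lower of the two, by 2.3 kcal/mol.

The trifluoromethyl member's reaction energy less the chloro member's equals the energy of an exchange on paper, in which the trifluoromethyl member's reaction runs forwards and the chloro member's backwards.

Between electronic energy and free energy the shifts in reaction energy are +18.2 kcal/mol for the chloro member, +17.8 kcal/mol for the trifluoromethyl member; the difference between the two changes by 0.4 kcal/mol, from -1.9 kcal/mol to -2.3 kcal/mol.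

From 315 reactions of this class 533 pairs were formed and counted: 0.6 kcal/mol is the median size of a difference's change, 17.9 kcal/mol that of a reaction energy's shift; in eight pairs out of ten the change is 1.9 kcal/mol or less; of 414 pairs with a lower member in electronic energy, that member is still the lower in free energy in 359, the other one in 2, and the call is too close in 53; this pair is part of that count.

Given a further pair from this class, carry the difference in electronic energy over unchanged; eight times out of ten the difference in free energy lies within 1.9 kcal/mol of that; the lower member stays the lower in 359 of 414 pairs that can be ranked; the 0.6 kcal/mol of a difference compares with 17.9 kcal/mol for a reaction energy on its own: at least double; what is measured is the change of the kind of energy, not the error of the harmonic treatment.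

The rule, applied to this pair, misses by 0.4 kcal/mol, within the 1.9 kcal/mol allowed; and the trifluoromethyl member keeps the lower reaction energy from electronic energy to free energy.

How often such an estimate holds was counted on some computed cases of the class; for further cases it may hold less often.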